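The thiourea, the hydrazone attached to it, and the fused ring system, a benzene ring with a nitro group joined to a five-membered lactam, stay the same on both sides of this step. Here is the step, dear colleague: `[CuH:4]<-1(<-[CH:2](=[CH2:1]1)CNC(=S)N/N=C1/c2cc(ccc2NC1=O)[N+](=O)[O-])(<-[P](C)(C)C)<-[P](C)(C)C>>[Cu:4](<-[P](C)(C)C)([CH2:1][CH2:2]CNC(N/N=C1\C(=O)Nc2ccc([N+](=O)[O-])cc12)=S)<-[P](C)(C)C`

As drawn, the step is an insertion of an alkene into a copper-hydrogen bond that leaves copper on the end carbon.

Take the metal first. Cu4 carries a hydride, H4, and a terminal alkene, C1-C2, held side-on, and a methylene on C2 leads through a nitrogen to the thiourea. At the start Cu4 bears two trimethylphosphine ligands. The atom in motion is H4, and C1 and C2 are the carbons to watch. By the drawing, C2-H4 forms, and Cu4-H4 and Cu4-C2 break.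

Both energies and geometries rest on OrbMol v2 (a neural network potential); the potential was trained to reproduce ωB97M-V/def2-TZVPD, and geometries and energies carry a correction from a small network, which learned at that level from related steps but from none that leave copper on the end carbon.

All three points were calculated with paired spins, as a singlet.

The drawing leaves some questions open. Who settled which alkene carbon takes copper? The drawing fixed the direction of addition, the calculation did not find it, and the direction that puts Cu4 on C2 is not covered here. Does the hydride go to the alkene before it goes to the thiocarbonyl, the lactam or the nitro group? Whether the hydride would take another group of the molecule first was not examined.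

Now for the shape, starting with the contacts of the metal. In the starting form Cu4-H4 is 1.61 Å, at the top of the barrier 1.63 Å. In the starting form Cu4-C2 is 2.24 Å, at the top of the barrier 2.14 Å. What does the moving hydrogen meet on the alkene? At the top of the barrier C2-H4 comes to 1.69 Å. And what happens inside the alkene itself? C2-C1 is 1.35 Å in the starting form and 1.42 Å at the top of the barrier. Bond lengths at the end are not given, as too few were checked.

Numbers mean gas-phase electronic energy, measured from the starting form.

The step has a 10.3 kcal/mol barrier.

A single starting conformer lies behind the barrier.

Counted from the start, the final form is 19.3 kcal/mol lower. Zero-point energy is not part of the electronic energies, while a hydrogen moves in this step.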